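Which bonds have to be made and which broken in this step, and what stands on each side of it?

Start from the drawing, `C[n:4]1[n:5][n:8][c:6](-c2c(F)c(F)c(F)c(F)c2F)[n:3]1>>C[N-:4][N+:3]#[C:6]c1c(F)c(F)c(F)c(F)c1F.[N:5]#[N:8]`: the bonds that have to break are C6-N8 and N4-N5. The step drawn here, read from left to right, is a loss of dinitrogen from a 2-substituted tetrazole to a nitrile imine.

The reactant, `C[n:4]1[n:5][n:8][c:6](-c2c(F)c(F)c(F)c(F)c2F)[n:3]1`, is a five-membered ring of four nitrogens and one carbon. Going round it, the atoms are N3, N4, N5, N8 and C6. N4 carries a methyl group, and C6 carries a pentafluorophenyl group. That group is a benzene ring with a fluorine on each of its five free carbons. N3, N5 and N8 carry no substituent.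

Breaking C6-N8 opens the ring at one place, and breaking N4-N5 cuts it at a second, which gives two separate molecules. One of them is dinitrogen, `[N:5]#[N:8]`, made of N5 and N8, and N5-N8 is a triple bond on the product side. The other is the nitrile imine, `C[N-:4][N+:3]#[C:6]c1c(F)c(F)c(F)c(F)c1F`, an open chain that runs from the methyl group through N4 and N3 to C6 and on to the pentafluorophenyl group. The product side holds no bond between atoms that are unbonded in the reactant: N5-N8 and C6-N3 are both ring bonds there. In the chain, C6-N3 is drawn as a triple bond. N4 bears a formal negative charge and N3 a formal positive charge, whereas the reactant is drawn with no formal charges.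

Reaction energies are differences between the separate, relaxed molecules of the two sides; one set of geometries, optimised at B3LYP-D3(BJ)/def2-SVP, serves both levels; the energies are electronic, in the gas phase. This step's reaction energy is 20.0 kcal/mol at B3LYP/def2-SVP and 23.5 kcal/mol at B3LYP-D3(BJ)/def2-SVP; the shift is +3.5 kcal/mol. Over 274 counted steps of this class, the shift has its median at +3.6 kcal/mol; +2.9 kcal/mol to +4.3 kcal/mol holds eight of ten; this step, one of those counted, lies inside that span. As to a further step of the class, add 3.6 kcal/mol to its reaction energy at B3LYP/def2-SVP to estimate the one at B3LYP-D3(BJ)/def2-SVP, give or take 0.7 kcal/mol, as far as that span reaches from the median; that margin is on the change of level alone. This step by the rule: 20.0 kcal/mol plus 3.6 kcal/mol comes to 23.6 kcal/mol; at B3LYP-D3(BJ)/def2-SVP the calculation gives 23.5 kcal/mol, 0.1 kcal/mol away, inside the margin.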